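`C/[CH:7]=[CH:1]\[CH2:3][C:5](N)=O`

Two bonds to keep in mind from the start. C5-C7 forms. C3-C5 breaks. Everything else hangs on those two.

Let me draw it. The reactant is `C/[CH:7]=[CH:1]\[CH2:3][C:5](N)=O`. The amide carbon C5 sits on the methylene carbon C3. C3 is joined to C1, and C1 is doubly bonded to C7, which carries the methyl group. The product is `C[C@H:7]([C:5](N)=O)[CH:1]=[CH2:3]`. Now C5 sits on C7, the carbon with the methyl group. C3 has turned into a terminal methylene carbon. The whole change is `C/[CH:7]=[CH:1]\[CH2:3][C:5](N)=O>>C[C@H:7]([C:5](N)=O)[CH:1]=[CH2:3]`.

So the amide group walks from one end of a three-carbon unit to the other end. The double bond has to move the opposite way. C3-C1 rises to a double bond. C1-C7 drops to a single bond. I count the atoms that take part: C5, C3, C1, C7. At the transition state the reacting atoms form a ring of four atoms.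

What do I want to know? Where do C5 and its two partner carbons stand at the reactant end of the bond changes? Do C3-C5 and C5-C7 change at once, or one and then the other? How high is the top of the path, and where does it lie?

I fix my conventions now. On units of bonding, bond orders are Wiberg bond orders in the IAO basis and charges are IAO charges. On energies, energies are given in electronic energy at B3LYP-D3(BJ)/def2-SVP in the gas phase, unless something else is named, and a barrier is counted from the minimum at the reactant end of the path.

I begin at the reactant end and look at C5, with one eye on the old partner C3 and one on the new partner C7. In the calculation, 1% into the stretch of the path in which the bonds change, the electronic energy at B3LYP-D3(BJ)/def2-SVP in the gas phase stands at 30.2 kcal/mol above the minimum at the reactant end of the path; C5-C7 is 2.60 Å long (bond order 0.05), C3-C5 is 1.65 Å long (0.88).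

Next question: the sequence of the two bonds at C5. As for that, along the path C3-C5 changes before C5-C7.

Where is the top? On the computed path, the transition state comes at 46% of the stretch of the path in which the bonds change.

Now I go past the top and look at the same three atoms again. What is left between C5 and C3, and what holds C5 to C7? On the product side, 77% into the stretch of the path in which the bonds change, the electronic energy at B3LYP-D3(BJ)/def2-SVP in the gas phase stands at 52.5 kcal/mol above the minimum at the reactant end of the path; C5-C7 is 1.90 Å long (bond order 0.68), C3-C5 is 2.51 Å long (0.09).

That leaves the height. I follow the path's own energy scale here. The climb to the saddle point comes out as a barrier of 77.6 kcal/mol in electronic energy above the minimum at the reactant end of the path at B3LYP-D3(BJ)/def2-SVP in the gas phase. A second treatment on the same geometries yields a barrier of 82.4 kcal/mol in electronic energy above the minimum at the reactant end of the path at ωB97M-V/def2-TZVP//B3LYP-D3(BJ)/def2-SVP in the gas phase.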